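`COC(=O)O[C:3]1=[C:5](C)[CH2:7][S:8](=O)(=O)[CH2:9]1`

How high is the barrier for this sulfone ring to lose sulfur dioxide, and what does "the barrier" mean when one saddle point can be quoted as several numbers?

Look first at what sits on the atoms that react. C5 carries a methyl group, and C3 carries the oxygen of a methyl carbonate group. C7 and C9 are plain methylene carbons, and each is bonded to the sulfur S8, which bears two oxygens. The reactant, `COC(=O)OC1=C(C)CS(=O)(=O)C1`, is a five-membered ring.

The whole change is `COC(=O)O[C:3]1=[C:5](C)[CH2:7][S:8](=O)(=O)[CH2:9]1>>COC(=O)O[C:3]([C:5](C)=[CH2:7])=[CH2:9].O=[S:8]=O`. C7-S8 and C9-S8 break, and S8 leaves with its two oxygens as sulfur dioxide. C7-C5 and C3-C9 rise to double bonds, while C5-C3 drops to a single bond.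

The forecaster reasoned that both carbon-sulfur bonds would break at once with no intermediate. It reasoned that neither substituent was placed to weaken those bonds. The forecaster judged that the barrier should lie close to that of the ring without substituents. The forecaster reasoned that giving up two carbon-sulfur sigma bonds and one pi bond for two pi bonds and the extra bonding in free sulfur dioxide would cost electronic energy. It expected conjugation in the new diene to recover part of that cost.

Now for the numbers. From here on, energies are given in electronic energy at ωB97M-V/def2-TZVP//B3LYP-D3(BJ)/def2-SVP in the gas phase, unless something else is named, and a barrier is counted from the reactant at its lowest located minimum. For this extrusion the calculation gives a 35.5 kcal/mol barrier in electronic energy above the reactant at its lowest located minimum at ωB97M-V/def2-TZVP//B3LYP-D3(BJ)/def2-SVP in the gas phase. The blind forecast of 36.0 kcal/mol for the barrier in electronic energy above the reactant at its lowest located minimum at ωB97M-V/def2-TZVP//B3LYP-D3(BJ)/def2-SVP in the gas phase came out 0.5 kcal/mol too high, which counts as a hit. For the overall step there is a reaction energy of 19.0 kcal/mol in electronic energy between the separate, relaxed molecules of the two sides at ωB97M-V/def2-TZVP//B3LYP-D3(BJ)/def2-SVP in the gas phase. The blind forecast of 12.0 kcal/mol for the reaction energy in electronic energy between the separate, relaxed molecules of the two sides at ωB97M-V/def2-TZVP//B3LYP-D3(BJ)/def2-SVP in the gas phase came out 7.0 kcal/mol too low.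

Keep the same saddle point and change the kind of energy. The first stop is a 33.2 kcal/mol barrier in electronic energy with zero-point energy above the reactant at its lowest located minimum at ωB97M-V/def2-TZVP//B3LYP-D3(BJ)/def2-SVP in the gas phase. The next stop is a 33.7 kcal/mol barrier in enthalpy above the reactant at its lowest located minimum at ωB97M-V/def2-TZVP//B3LYP-D3(BJ)/def2-SVP in the gas phase.

The free energy of activation is the difference in free energy between the saddle point and the reactant. Here the calculation arrives at a 32.0 kcal/mol barrier in free energy (harmonic, 1 atm) above the reactant at its lowest located minimum at ωB97M-V/def2-TZVP//B3LYP-D3(BJ)/def2-SVP in the gas phase. A different treatment of the low modes brings a 32.5 kcal/mol barrier in free energy (low modes after Grimme, 1 atm) above the reactant at its lowest located minimum at ωB97M-V/def2-TZVP//B3LYP-D3(BJ)/def2-SVP in the gas phase. A change of standard state brings a 32.0 kcal/mol barrier in free energy (harmonic, 1 M) above the reactant at its lowest located minimum at ωB97M-V/def2-TZVP//B3LYP-D3(BJ)/def2-SVP in the gas phase. With both changes, the figure is a 32.5 kcal/mol barrier in free energy (low modes after Grimme, 1 M) above the reactant at its lowest located minimum at ωB97M-V/def2-TZVP//B3LYP-D3(BJ)/def2-SVP in the gas phase.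

Next, keep the geometries and change the method. The barrier in electronic energy above the reactant at its lowest located minimum in the gas phase, always with the saddle point and the minima on both sides as optimised at B3LYP-D3(BJ)/def2-SVP, comes to 21.3 kcal/mol at B3LYP-D3(BJ)/def2-SVP, 24.4 kcal/mol at B3LYP/6-31G(d), 24.4 kcal/mol at B3LYP-D3(BJ)/6-31G(d), 33.6 kcal/mol at M06-2X/def2-TZVP and 35.5 kcal/mol at ωB97M-V/def2-TZVP. Taken singly, set against B3LYP-D3(BJ)/def2-SVP, B3LYP/6-31G(d)//B3LYP-D3(BJ)/def2-SVP raises the barrier, counted from the reactant at its lowest located minimum, by 3.1 kcal/mol, both in electronic energy in the gas phase. Likewise, set against B3LYP-D3(BJ)/def2-SVP, B3LYP-D3(BJ)/6-31G(d)//B3LYP-D3(BJ)/def2-SVP raises the barrier, counted from the reactant at its lowest located minimum, by 3.1 kcal/mol, both in electronic energy in the gas phase. And finally, set against B3LYP-D3(BJ)/def2-SVP, M06-2X/def2-TZVP//B3LYP-D3(BJ)/def2-SVP raises the barrier, counted from the reactant at its lowest located minimum, by 12.3 kcal/mol, both in electronic energy in the gas phase.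

Continuum solvent comes last. Going from the gas phase to a conductor-like polarizable continuum model of acetonitrile at B3LYP-D3(BJ)/def2-SVP, in electronic energy, moves the barrier, counted from the reactant at its lowest located minimum, by 0.8 kcal/mol, which counts as about the same. Next, going from the gas phase to the SMD (solvation model based on density) continuum model of acetonitrile at B3LYP-D3(BJ)/def2-SVP, in electronic energy, moves the barrier, counted from the reactant at its lowest located minimum, by 0.9 kcal/mol, which counts as about the same. Then, going from the gas phase to a conductor-like polarizable continuum model of toluene at B3LYP-D3(BJ)/def2-SVP, in electronic energy, moves the barrier, counted from the reactant at its lowest located minimum, by 0.5 kcal/mol, which counts as about the same. And lastly, going from the gas phase to the SMD (solvation model based on density) continuum model of toluene at B3LYP-D3(BJ)/def2-SVP, in electronic energy, moves the barrier, counted from the reactant at its lowest located minimum, by 0.6 kcal/mol, which counts as about the same.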